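`COC(=O)[C:6]#[N+:9][N-:5]C.FC(F)(F)OC[C:8]#[CH:1]`

Let us write up the bonds we have to make, C6-C1 and N5-C8, in `COC(=O)[C:6]#[N+:9][N-:5]C.FC(F)(F)OC[C:8]#[CH:1]>>COC(=O)[c:6]1[n:9][n:5](C)[c:8](COC(F)(F)F)[cH:1]1`. No bond is drawn as breaking outright: C6-N9 and C1-C8 are triple bonds on the left, and both stay in place as bonds of the ring on the right. Read around the ring of the product and we meet C6, N9, N5, C8 and C1, five atoms, so a five-membered ring closes. The ester group stands on C6, the methyl group on N5, the methylene carrying the trifluoromethoxy group on C8, and C1 keeps its hydrogen. As drawn, from left to right, this step is a 1,3-dipolar cycloaddition of a nitrile imine to an alkyne.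

We have one saddle point for this step, and it and the minima on both sides were optimised at B3LYP-D3(BJ)/def2-SVP in the gas phase. Every other level on our board is a single point on those same geometries: M06-2X/6-311+G(d,p) and PBE0-D3(BJ)/def2-SVP. What does a change of level do to the barrier of this one saddle point? How high is that barrier at each level? What does the count look like from the complex of the two partners? And how much energy does the whole step release at each level? Unless something else is named, barriers are counted from the separated molecules and given in electronic energy, in the gas phase, at B3LYP-D3(BJ)/def2-SVP.

We take the shifts ahead of the barriers themselves. We begin with the level whose functional and basis set are both new to us. With B3LYP-D3(BJ)/def2-SVP as the reference, M06-2X/6-311+G(d,p)//B3LYP-D3(BJ)/def2-SVP gives a barrier, counted from the separated molecules, that is 4.7 kcal/mol higher, in electronic energy in the gas phase. Then comes the level that keeps the basis set and brings another functional. With B3LYP-D3(BJ)/def2-SVP as the reference, PBE0-D3(BJ)/def2-SVP//B3LYP-D3(BJ)/def2-SVP moves the barrier, counted from the separated molecules, by no more than 0.1 kcal/mol, in electronic energy in the gas phase: the two values count as about the same.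

Now the barriers themselves, in the same sequence of levels. In the calculation the list opens with a barrier of 0.6 kcal/mol in electronic energy above the separated molecules at B3LYP-D3(BJ)/def2-SVP in the gas phase. Beneath it we write a barrier of 5.3 kcal/mol in electronic energy above the separated molecules at M06-2X/6-311+G(d,p)//B3LYP-D3(BJ)/def2-SVP in the gas phase. The third entry is a barrier of 0.5 kcal/mol in electronic energy above the separated molecules at PBE0-D3(BJ)/def2-SVP//B3LYP-D3(BJ)/def2-SVP in the gas phase.

The two partners also have a complex on the path. How high is the saddle point above it? We write down a barrier of 7.3 kcal/mol in electronic energy above the complex of the two partners at B3LYP-D3(BJ)/def2-SVP in the gas phase. Beside it goes a barrier of 6.7 kcal/mol in electronic energy above the complex of the two partners at PBE0-D3(BJ)/def2-SVP//B3LYP-D3(BJ)/def2-SVP in the gas phase. Two starting points now stand on the board for one saddle point. Counted from the complex of the two partners the barrier in electronic energy at B3LYP-D3(BJ)/def2-SVP in the gas phase is 6.7 kcal/mol higher than counted from the separated molecules. One caution: in a basis of this size each partner borrows the other's basis functions once the two are close, which lowers the complex and the transition state by a few kcal/mol against the separated molecules (basis-set superposition).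

One line is left, the energy of the whole step from the reactants to the product. The calculation places it at a reaction energy of -117.3 kcal/mol in electronic energy between the separate, relaxed molecules of the two sides at B3LYP-D3(BJ)/def2-SVP in the gas phase. Next to that we note a reaction energy of -117.7 kcal/mol in electronic energy between the separate, relaxed molecules of the two sides at M06-2X/6-311+G(d,p)//B3LYP-D3(BJ)/def2-SVP in the gas phase. The final entry on the board is a reaction energy of -128.2 kcal/mol in electronic energy between the separate, relaxed molecules of the two sides at PBE0-D3(BJ)/def2-SVP//B3LYP-D3(BJ)/def2-SVP in the gas phase.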